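Three methyl groups sit in the reactant of `C[C:1]([CH3:10])=[C:5](C)[N-:2][N+:8]#[C:6]c1ccc(C#N)cc1>>C[C:1](=[CH2:10])/[C:5](C)=[N:2]\[N:8]=[CH:6]\c1ccc(C#N)cc1`: C10 and a second one on C1, a third on C5, while C6 carries a phenyl ring with a cyano group in the para position.

The step drawn here, read from left to right, is a [1,6] shift of hydrogen from a methyl group, cis to the dipole on the far carbon of the vinyl group, to the nitrile carbon of an N-vinyl nitrile imine, giving an azine.

This shift is one of two rival steps of this nitrile imine, and this calculation does not show it to beat the other, ring closure to a 4H-pyrazole.

The reactant is neutral overall and carries two formal charges, a negative one on N2 and a positive one on N8. C1 and C5 share a double bond in it, N8 and C6 a triple bond, and C6 bears no hydrogen. The product is an azine with no formal charge on any atom: its two nitrogens are joined by a single bond, and each of them has a double bond to carbon, N2 to C5 and N8 to C6. The new bond on the product side is H10-C6, and the bond that is gone is H10-C10: H10 passes from C10 to C6. C10 is a methyl carbon in the reactant and a methylene end in the product, with two hydrogens remaining on it. C10-C1 rises to a double bond. C5-N2 rises to a double bond as well. C1-C5 drops to a single bond, and N8-C6 drops from a triple to a double bond. In the product, C5 carries an isopropenyl group, made up of C1, its methyl group and the methylene end C10. C6 now bears the former H10 beside the phenyl ring.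

One set of geometries, optimised at B3LYP-D3(BJ)/def2-SVP, serves both levels; electronic energies in the gas phase are used throughout; reaction energies are differences between the reactant and the product, each at its lowest located minimum.

The reaction energy of this step is -21.0 kcal/mol at B3LYP-D3(BJ)/def2-SVP, -22.7 kcal/mol at B3LYP-D3(BJ)/def2-TZVP: the reaction energy shifts by -1.7 kcal/mol.

Within the class, over 99 counted steps, the median shift is -1.4 kcal/mol and eight of ten fall between -1.9 kcal/mol and -0.7 kcal/mol; among those counted, this step lies inside that span.

Given a further step of the class, take 1.4 kcal/mol off its reaction energy at B3LYP-D3(BJ)/def2-SVP to estimate the one at B3LYP-D3(BJ)/def2-TZVP, usually to within 0.7 kcal/mol, as far as that span reaches from the median; such a margin covers the move from one level to the other and says nothing of the error left at the second.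

Applied to this step, the rule turns -21.0 kcal/mol into -22.4 kcal/mol (less 1.4 kcal/mol), where B3LYP-D3(BJ)/def2-TZVP gives -22.7 kcal/mol, 0.3 kcal/mol away, inside the margin; without the median shift the two values lie 1.7 kcal/mol apart.

How often such an estimate holds was counted on some computed cases of the class; for further cases it may hold less often.

B3LYP-D3(BJ)/def2-TZVP puts this step's reaction energy too high: on the same geometries ωB97M-V/def2-TZVP gives -30.0 kcal/mol.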